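`O=[c:5]1[nH][cH:10][c:13](O)[n:4]1O>>O=[C:5]1N[CH:10]1/[C:13](O)=[N:4]/O` is the first reaction and `O[c:2]1[n:7][cH:14][nH:3][cH:12]1>>O[C@H:2]1[N:7]=[CH:14][NH+:3]=[C-:12]1` is the second. How does the gap between the barrier of the ring contraction and the barrier of the hydrogen shift from carbon to carbon move on the way from electronic energy to free energy?

The first reaction starts from one heterocycle, `O=[c:5]1[nH][cH:10][c:13](O)[n:4]1O`. Its ring has five members, three carbons and two nitrogens. C5 is a carbonyl carbon with its oxygen outside the ring, and it stands between the two ring nitrogens. One of these nitrogens bears a hydrogen and has no label. The other is N4, which bears a hydroxyl group. Going on round the ring from N4 comes C13, which bears a hydroxyl group of its own, then C10, which bears a hydrogen, and then the nitrogen with its hydrogen, which leads back to C5. Written with localised bonds, the ring has a double bond between C13 and C10.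

N4-C5 breaks, which opens the five-membered ring between the carbonyl carbon and the hydroxylated nitrogen. C5-C10 forms, and a new ring of three members results: C5, the nitrogen with its hydrogen, and C10. C13-C10 drops to a single bond, and N4-C13 rises to a double bond. The product `O=[C:5]1N[CH:10]1/[C:13](O)=[N:4]/O` is a three-membered lactam in which C10 carries a side chain: C13 with its hydroxyl group, doubly bonded to N4 with its hydroxyl group. What is there at the end and was absent at the start is the small ring and the carbon-nitrogen double bond outside it. What is gone is the five-membered ring. All four bonds to hydrogen of the reactant are found again in the product, each on the atom that held it at the start. At the saddle point the reacting atoms C5, C10, C13 and N4 form a ring of four.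

The second reaction starts from `O[c:2]1[n:7][cH:14][nH:3][cH:12]1`, again a five-membered ring of three carbons and two nitrogens, here a hydroxyimidazole. C2 bears the hydroxyl group. Its ring neighbours are N7, a nitrogen free of hydrogen, and C12, which bears H12. C14, with a hydrogen of its own, stands between N7 and N3. N3 bears a hydrogen and is joined to C12. The molecule has one hydroxyl group and lacks a carbonyl group.

C12-H12 breaks and C2-H12 forms: the hydrogen goes from one ring carbon to the neighbouring one. C2-C12 drops to a single bond, and C12-N3 rises to a double bond. The ring stays closed and keeps its five members. In the product `O[C@H:2]1[N:7]=[CH:14][NH+:3]=[C-:12]1` the carbon C2 has four single bonds, to the hydroxyl oxygen, the former H12, N7 and C12, and is drawn as a stereocentre. C12 is left with two ring neighbours alone and bears a formal negative charge, while N3 bears a formal positive charge. At the saddle point C2, C12 and H12 form a ring of three, and a bond that changes lies outside it.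

Side by side, the drawings show likeness and unlikeness. Both reactants are five-membered rings with two nitrogens, both have a hydroxyl group on a ring carbon, and both count four bonds to hydrogen. One reactant has a carbonyl group and a hydroxyl group on nitrogen, and the other has neither. One reaction rebuilds the skeleton of carbon and nitrogen into a small ring with a side chain, and the other keeps the skeleton and moves one hydrogen. One product is drawn free of formal charges, the other with a pair of them. Read off the lists of changing bonds, one or more of the bonds that form or break in the second reaction end at a hydrogen atom, in the first reaction none does; both start from one molecule and end as one.

The level is ωB97M-V/def2-TZVP on geometries from B3LYP-D3(BJ)/def2-SVP in the gas phase throughout; each barrier is counted from the minimum at the reactant end of the path. Temperature 298.15 K; zero-point and thermal terms from a frequency calculation at B3LYP-D3(BJ)/def2-SVP. The first reaction's barrier in kcal/mol: electronic energy 64.8; with zero-point energy 62.4; enthalpy 62.4; free energy (harmonic, 1 atm) 62.2; free energy (low modes after Grimme, 1 M) 62.2. For the second reaction, in kcal/mol: 64.9 in electronic energy, 62.1 with zero-point energy, 62.0 as an enthalpy, 62.2 as a free energy (harmonic, 1 atm), 62.2 as a free energy (low modes after Grimme, 1 M). A move of the standard state from 1 atm to 1 M changes neither free-energy barrier: one species goes in and one saddle point comes out in each reaction. Apart from the standard state, the last step moves the first reaction's barrier by 0.0 and the second's by 0.0 kcal/mol: the low modes' treatment after Grimme.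

For the ring contraction and the hydrogen shift, zero-point energy shifts the first reaction's barrier by -2.4 and the second's by -2.8 kcal/mol: the two steps are about the same. Counting the bonds to hydrogen off the drawings gives four in each reactant, and above 2,500 cm-1 the first reaction has four modes in the reactant and four at the saddle point, the second four and three; in both the first count equals the number of bonds to hydrogen atoms. In the calculation, of the two zero-point steps the modes above 2,500 cm-1 give -0.6 in the first reaction and -4.8 kcal/mol in the second, 4.2 kcal/mol apart, the lower in the second reaction; all other modes together give -1.8 in the first and +2.0 kcal/mol in the second. Against other pairs in which one member moves a hydrogen, this pair's two zero-point steps are about the same; in 79 of 100 pairs of this kind the zero-point step is the lower where a hydrogen is among the atoms whose bonds form or break. The ring contraction can be set beside its own kind: among the 2,894 reactions from one molecule with no hydrogen among the atoms whose bonds form or break, whose changing bonds close a ring of four, the zero-point step has a median of -1.9 and its first and last tenth at -3.3 and -0.8 kcal/mol: the first reaction's, -2.4 kcal/mol, lies between these two tenths. Likewise for the hydrogen shift, the second reaction's zero-point step, -2.8 kcal/mol, lies between the first and the last tenth of the 830 reactions from one molecule, where a hydrogen goes from carbon to carbon: median -3.7, first and last tenth -5.2 and -2.7 kcal/mol. Between the ring contraction and the hydrogen shift, the first reaction's barrier less the second's is -0.1 kcal/mol in electronic energy and 0.0 kcal/mol in free energy (low modes after Grimme, 1 M): the gap moves by no more than 1.0 kcal/mol.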